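A: Start with the drawing, `[H]/N=[C:1](/C)[C:9](=[C:8](N)N)[NH2:7]`. C1 is the imine carbon; it carries a methyl group and an imine nitrogen with one hydrogen. C9 holds the amino nitrogen N7 and is drawn with a double bond to C8. C8 carries two amino groups.

B: And the other side?

A: `[H]/N=[C:1](/C)[C:8](N)(N)[C-:9]=[NH2+:7]`. The imidoyl group now stands on C8, which has four single bonds. C9 is drawn with a negative charge, N7 with a positive one.

B: So C9-C1 breaks and C8-C1 forms. What else?

A: C9-C8 drops to a single bond, and C9-N7 rises to a double bond. The reacting atoms C1, C8 and C9 form a ring of three atoms at the transition state.

B: What would one expect from the structures alone?

A: The forecaster reasoned that the product gives up the carbon-carbon double bond and the conjugation of the amino groups with the imine. It expected the step to cost a great deal of energy for that reason. The forecaster thought the barrier should consist mainly of that reaction energy, with an increment on top.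

B: And the place of the transition state?

A: The forecaster argued that so costly a step should have a late transition state. It reasoned that both bond changes would be coupled through one bridging motion, so that they would change together. The forecaster pictured a single stage through one transition state.

B: Then the conventions, please.

A: For everything below, energies are given in electronic energy at B3LYP-D3(BJ)/def2-SVP in the gas phase, unless something else is named, and a barrier is counted from the minimum at the reactant end of the path. Also, the bond orders are of Wiberg's kind, in the IAO basis.

B: Where does C1 stand at the top of the path, between its two partners?

A: The calculation gives that point directly: 74% into the stretch of the path in which the bonds change, the electronic energy at B3LYP-D3(BJ)/def2-SVP in the gas phase stands at 64.2 kcal/mol above the minimum at the reactant end of the path; C8-C1 is 1.86 Å long (bond order 0.51), C9-C1 is 1.94 Å long (0.42).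

B: How high is that as a barrier?

A: The calculation gives a 64.2 kcal/mol barrier in electronic energy above the minimum at the reactant end of the path at B3LYP-D3(BJ)/def2-SVP in the gas phase. On the same geometries it gives a 61.1 kcal/mol barrier in electronic energy above the minimum at the reactant end of the path at ωB97M-V/def2-TZVP//B3LYP-D3(BJ)/def2-SVP in the gas phase.

B: Against the estimate?

A: On the height, the blind forecast of 50.0 kcal/mol for the barrier in electronic energy above the minimum at the reactant end of the path at B3LYP-D3(BJ)/def2-SVP in the gas phase came out 14.2 kcal/mol too low.

B: And the position?

A: On that, the blind forecast that the transition state would be late does not hold: judged by how far the bond changes have come, the transition state is central.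

B: Now look past the top, at the product end of the stretch. Where is C1 there, and what is the energy?

A: According to the calculation, 99% into the stretch of the path in which the bonds change, the electronic energy at B3LYP-D3(BJ)/def2-SVP in the gas phase stands at 52.8 kcal/mol above the minimum at the reactant end of the path; C8-C1 is 1.60 Å long (bond order 0.86), C9-C1 is 2.21 Å long (0.07).

B: Is there any further stage along the way?

A: On the shape, the blind forecast that the path would run in one stage holds: the path has a single stage.

B: That leaves the sequence of C9-C1 and C8-C1.

A: On the sequence, the forecast that the two bonds would change together along the path is left without a verdict here.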